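`C[N+:7](C)(C)[N-:6][C:4](=[O:3])[c:8]1cccc(C(F)(F)F)c1`

I start with what is drawn. N7 carries three methyl groups and a positive charge. N6 sits right next to it with a negative charge. N6 is also bound to the carbonyl carbon C4. C4 holds O3 and the aryl carbon C8. The ring has a trifluoromethyl group meta to C8.

I write the step down: `C[N+:7](C)(C)[N-:6][C:4](=[O:3])[c:8]1cccc(C(F)(F)F)c1>>C[N:7](C)C.FC(F)(F)c1ccc[c:8]([N:6]=[C:4]=[O:3])c1`.

As drawn, from left to right, this step is a Curtius-type rearrangement of an N-acyl aminimide, the carbon group passing from the acyl carbon to nitrogen as the tertiary amine leaves.

I read the changes off the drawing. C8-N6 forms. C8-C4 breaks. N6-N7 breaks. C4-N6 rises to a double bond.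

How hard is this step? I set out a forecaster's reasoning from these structures. The forecaster reasoned that the aryl ring could bridge C4 and N6 through its pi system. It reasoned that this should make the migration reasonably easy. The forecaster thought that the trifluoromethyl group would weaken that bridging somewhat. It expected a somewhat raised barrier from this. The forecaster argued that the nitrogen-nitrogen bond would be weak and polarized. It expected trimethylamine to leave at little cost once migration was underway. From these points the forecaster inferred one figure for the barrier.

The forecaster pictured the products as two neutral closed-shell molecules. It reasoned that a strong carbon-nitrogen double bond would replace a carbon-carbon single bond and a nitrogen-nitrogen single bond. It expected the end of the charge separation to release energy as well. It concluded that the step should be strongly downhill.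

Now I need an energy. The level is ωB97M-V/def2-TZVP//B3LYP-D3(BJ)/def2-SVP in the gas phase and the energies are given in electronic energy, unless something else is named; a barrier is counted from the minimum at the reactant end of the path.

The calculation gives a barrier of 40.1 kcal/mol in electronic energy above the minimum at the reactant end of the path at ωB97M-V/def2-TZVP//B3LYP-D3(BJ)/def2-SVP in the gas phase.

The blind forecast of 34.0 kcal/mol for the barrier in electronic energy above the minimum at the reactant end of the path at ωB97M-V/def2-TZVP//B3LYP-D3(BJ)/def2-SVP in the gas phase came out 6.1 kcal/mol too low.

I go through the kinds of energy one at a time. Zero-point energy is the vibrational energy a molecule keeps even at absolute zero. With that term I have a barrier of 36.1 kcal/mol in electronic energy with zero-point energy above the minimum at the reactant end of the path at ωB97M-V/def2-TZVP//B3LYP-D3(BJ)/def2-SVP in the gas phase. Enthalpy is next, with a barrier of 37.0 kcal/mol in enthalpy above the minimum at the reactant end of the path at ωB97M-V/def2-TZVP//B3LYP-D3(BJ)/def2-SVP in the gas phase. For free energy I write down a barrier of 34.5 kcal/mol in free energy (harmonic, 1 atm) above the minimum at the reactant end of the path at ωB97M-V/def2-TZVP//B3LYP-D3(BJ)/def2-SVP in the gas phase. The treatment of the low modes comes next, and there I find a barrier of 34.9 kcal/mol in free energy (low modes after Grimme, 1 atm) above the minimum at the reactant end of the path at ωB97M-V/def2-TZVP//B3LYP-D3(BJ)/def2-SVP in the gas phase. Then I change the standard state. That step gives a barrier of 34.5 kcal/mol in free energy (harmonic, 1 M) above the minimum at the reactant end of the path at ωB97M-V/def2-TZVP//B3LYP-D3(BJ)/def2-SVP in the gas phase. The low-mode treatment in that standard state gives a barrier of 34.9 kcal/mol in free energy (low modes after Grimme, 1 M) above the minimum at the reactant end of the path at ωB97M-V/def2-TZVP//B3LYP-D3(BJ)/def2-SVP in the gas phase.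

I go back to electronic energy and keep the geometries. Now I change the functional.

The barrier in electronic energy above the minimum at the reactant end of the path in the gas phase, always with the saddle point and the minima on both sides as optimised at B3LYP-D3(BJ)/def2-SVP, comes to 36.5 kcal/mol at B3LYP-D3(BJ)/def2-SVP, 41.9 kcal/mol at M06-2X/6-31G(d), 37.1 kcal/mol at PBE0-D3(BJ)/def2-TZVP, 38.3 kcal/mol at ωB97X-D/def2-TZVP and 40.1 kcal/mol at ωB97M-V/def2-TZVP.

I measure each one against the geometry's own level. In electronic energy in the gas phase, the change from B3LYP-D3(BJ)/def2-SVP to M06-2X/6-31G(d)//B3LYP-D3(BJ)/def2-SVP raises the barrier, counted from the minimum at the reactant end of the path, by 5.4 kcal/mol. I take the next functional. In electronic energy in the gas phase, the change from B3LYP-D3(BJ)/def2-SVP to PBE0-D3(BJ)/def2-TZVP//B3LYP-D3(BJ)/def2-SVP moves the barrier, counted from the minimum at the reactant end of the path, by 0.6 kcal/mol, which counts as about the same. One more remains. In electronic energy in the gas phase, the change from B3LYP-D3(BJ)/def2-SVP to ωB97X-D/def2-TZVP//B3LYP-D3(BJ)/def2-SVP raises the barrier, counted from the minimum at the reactant end of the path, by 1.8 kcal/mol.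

Last comes a continuum around the molecules. I begin with the nonpolar solvent. Going from the gas phase to a conductor-like polarizable continuum model of toluene at B3LYP-D3(BJ)/def2-SVP, in electronic energy, raises the barrier, counted from the minimum at the reactant end of the path, by 2.4 kcal/mol. I try its second model. Going from the gas phase to the SMD (solvation model based on density) continuum model of toluene at B3LYP-D3(BJ)/def2-SVP, in electronic energy, raises the barrier, counted from the minimum at the reactant end of the path, by 1.8 kcal/mol. Then I take the polar solvent. Going from the gas phase to a conductor-like polarizable continuum model of acetonitrile at B3LYP-D3(BJ)/def2-SVP, in electronic energy, raises the barrier, counted from the minimum at the reactant end of the path, by 4.5 kcal/mol. Its second model remains. Going from the gas phase to the SMD (solvation model based on density) continuum model of acetonitrile at B3LYP-D3(BJ)/def2-SVP, in electronic energy, raises the barrier, counted from the minimum at the reactant end of the path, by 4.3 kcal/mol.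

I end on where the step leads. The step shows a -27.4 kcal/mol reaction energy in electronic energy between the minima at the two ends of the path at B3LYP-D3(BJ)/def2-SVP in the gas phase. It also shows a -21.9 kcal/mol reaction energy in electronic energy between the minima at the two ends of the path at ωB97M-V/def2-TZVP//B3LYP-D3(BJ)/def2-SVP in the gas phase.

The blind forecast of -40.0 kcal/mol for the reaction energy in electronic energy between the minima at the two ends of the path at ωB97M-V/def2-TZVP//B3LYP-D3(BJ)/def2-SVP in the gas phase came out 18.1 kcal/mol too low.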